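The question is which bonds change in the step `CC[C@:6]1(c2cccc([N+](=O)[O-])c2)[CH2:8][C:4](=O)[O:2]1>>CC[C:6](c1cccc([N+](=O)[O-])c1)=[CH2:8].O=[C:4]=[O:2]`, and what barrier the calculation gives for it in two kinds of calculation. The step drawn here, read from left to right, is a loss of carbon dioxide from a beta-lactone ([2+2] cycloreversion to an alkene). C6 carries an ethyl group and a phenyl ring with a nitro group in the meta position, and it is a stereocentre as drawn. Its other two bonds go to O2 and C8. C8 is a methylene carbon with two hydrogens and no other substituent, and it stands between C6 and C4. C4 is a carbonyl carbon: it is singly bonded to C8 and O2 and doubly bonded to an oxygen that carries no label. O2 is bonded to C4 and C6, which makes it the ester oxygen. The reactant thus holds a four-membered ring of three carbons and one oxygen, with the ester group built into it. The nitro group stands on the aromatic ring, away from the labelled atoms, and as drawn neither it nor the ethyl group has a bond that changes.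

Two bonds of the four-membered ring break, C8-C4 and C6-O2, and these two share no atom. C8-C6 rises to a double bond, and O2-C4 rises to a double bond. One molecule gives two. The alkene `[CH2:8]=[C:6](CC)c1cccc([N+](=O)[O-])c1` is new in its double bond between C6 and C8: C8 is now a terminal methylene end, and C6, which bears the ethyl group and the aromatic ring, is no longer a stereocentre. In `O=[C:4]=[O:2]`, C4 now bears two double bonds to oxygen.

Electronic energies in the gas phase, barriers from the reactant at its lowest located minimum; both levels on geometries from B3LYP-D3(BJ)/def2-SVP. 34.1 kcal/mol at B3LYP-D3(BJ)/def2-SVP, 30.2 kcal/mol at B3LYP-D3(BJ)/def2-TZVP: this step's barrier moves by -3.9 kcal/mol between the two. Of its class 167 steps are computed alike: for them that move has a median of -3.1 kcal/mol, and eight of ten lie between -3.9 kcal/mol and -2.3 kcal/mol: this step lies at the lower edge of that span. Add the class's median to a barrier at B3LYP-D3(BJ)/def2-SVP: in eight of ten or more of these steps the sum lay within 0.8 kcal/mol of the barrier at B3LYP-D3(BJ)/def2-TZVP; on a next step of the class allow for as much. For this step too the sum came within the allowance: 31.0 kcal/mol, 0.8 kcal/mol from its barrier at B3LYP-D3(BJ)/def2-TZVP; with nothing added the two barriers lie 3.9 kcal/mol apart; this step is itself among the 167 steps counted. B3LYP-D3(BJ)/def2-TZVP puts this step's barrier too low: on the same geometries ωB97M-V/def2-TZVP gives 39.5 kcal/mol.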